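Bonds to make and break in `CO[C:7](=[O:5])[CH-:1][N+:2]#[C:6]c1ccc([N+](=O)[O-])cc1>>CO[c:7]1[o:5][c:6](-c2ccc([N+](=O)[O-])cc2)[n:2][cH:1]1`, by label: C6-O5 is the one new bond, and none is lost outright. As drawn, from left to right, this step is a ring closure of a C-acyl nitrile ylide to an oxazole. The left side is one open-chain molecule, a methyl ester with C7 as its carbonyl carbon and O5 as its carbonyl oxygen. C1 is drawn with a formal minus charge and one hydrogen, and it is bonded to C7. N2 bears a formal plus charge and is joined to C6 by a triple bond. C6 also carries a para-nitrophenyl group. The right side is again one molecule, an oxazole: a five-membered ring with one oxygen and one nitrogen in it. The ring atoms run O5, C6, N2, C1, C7. The new bond joins O5, the old carbonyl oxygen, to C6, the carbon of the triple bond. In the ring drawn with alternating bonds, C7-O5 drops to a single bond, C1-C7 rises to a double bond and C6-N2 drops from triple to a double bond. The methoxy group of the ester is now a ring substituent on C7. The formal charges drawn on C1 and N2 are gone on the right side, where C1 is a ring carbon with its hydrogen. Geometries, harmonic frequencies and energies are all computed at B3LYP-D3(BJ)/def2-SVP in the gas phase; the two reaction energies told here are taken between the reactant and the product, each at its lowest located minimum, as the product side's energy less the reactant side's; throughout this class one molecule becomes another; each species counts as an ideal gas at 1 atm, 298.15 K; what is called the entropy term is minus the temperature times the change of entropy: plus where entropy is lost, minus where it is gained. This step has an electronic reaction energy of -23.9 kcal/mol; in free energy it stands at -20.0 kcal/mol: a correction of +3.9 kcal/mol. Zero-point energy and thermal enthalpy give +1.2 kcal/mol of the correction, the entropy term +2.7 kcal/mol. Taking every class together, over 17,607 computed steps in which one molecule becomes another, none larger than 26 non-hydrogen atoms, the middle one of the corrections is +0.1 kcal/mol; four in five stay between -1.6 kcal/mol and +3.1 kcal/mol; where no class is known, the rule by the count of molecules adds nothing to the electronic reaction energy; keep a margin of 3.0 kcal/mol. The 54 steps counted for this class have their median correction at +4.0 kcal/mol, and four in five of the corrections lie between +2.9 kcal/mol and +4.7 kcal/mol; this step lies inside that range. For a further step of the class: add 4.0 kcal/mol to its electronic reaction energy to obtain the one in free energy; margin 1.1 kcal/mol, and at least four in five of the counted corrections lie that near the median; the margins told here describe the correction's spread, not the reaction energy's accuracy. On this step the rule by the count of molecules adds nothing: -23.9 kcal/mol against -20.0 kcal/mol computed, 3.9 kcal/mol apart, outside the count's margin of 3.0 kcal/mol. With the class's median instead, -23.9 kcal/mol plus 4.0 kcal/mol makes -19.9 kcal/mol, 0.1 kcal/mol away from the computed -20.0 kcal/mol, inside the class's margin of 1.1 kcal/mol; the nearer estimate is the class's. With the geometries unchanged, a better level, ωB97M-V/def2-TZVP, gives this step an electronic reaction energy of -31.6 kcal/mol.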